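Reading `COC(=O)[C:8]#[N+:2][S-:7].C[C:1](C)=[CH:4]CC#N>>COC(=O)[C:8]1=[N:2][S:7][C:1](C)(C)[C@H:4]1CC#N`, two bonds have to be made, C8-C4 and S7-C1, and none has to be broken outright. One molecule is a three-atom unit of C8, N2 and S7. C8 is triple-bonded to N2, and N2 is bonded to S7, with a formal plus charge on N2 and a formal minus charge on S7. A methyl ester group sits on C8, which carries no hydrogen. The other molecule is an alkene with its double bond between C1 and C4. C1 bears two methyl groups. C4 bears one hydrogen and a methylene group, and that methylene carries a cyano group. As the two molecules join, C8-N2 goes from a triple bond to a double bond, and C4-C1 drops to a single bond. The formal charges are gone from the drawing of the product. The product has one new ring, and that ring has five atoms. It runs through C8, N2, S7, C1 and C4. C1 now carries S7 beside its methyl groups, C8 and C4 are joined, and C4 is a stereocentre as drawn.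

Of this reaction's class 41 reactions are computed by us and summarised on a card (the numbers of one class's reactions, counted together); each is, as drawn, a 1,3-dipolar cycloaddition of a nitrile sulfide to an alkene; these reactions all pair a nitrile sulfide with a trisubstituted alkene; in all they have 13 to 18 non-hydrogen atoms. All energies here are electronic, at ωB97M-V/def2-TZVP//B3LYP-D3(BJ)/def2-SVP in the gas phase, and a barrier is measured from the separated molecules. Eight of ten barriers of the card lie between 6.9 kcal/mol and 12.0 kcal/mol; the median is 9.8 kcal/mol. Estimating each member by the median of all the others gives a mean absolute error of 1.8 kcal/mol, and 49% of the members come out within two kcal/mol. Left out in its turn, this reaction is given 9.8 kcal/mol. For this reaction the calculation gives a barrier of 7.2 kcal/mol. Against the card's middle eight tenths this barrier lies inside the span. The estimate stands 2.6 kcal/mol too high, which is larger than the 1.8 kcal/mol that the card errs by on the mean. At the saddle point, in eight of ten of the card's reactions C8-C4 measures between 2.19 Å and 2.26 Å; the card's estimate is 2.21 Å, the calculated length 2.21 Å; in eight of ten of the card's reactions S7-C1 measures between 2.79 Å and 3.00 Å; the card's estimate is 2.87 Å, the calculated length 2.96 Å.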